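Which bonds change in the step `O=[C:5]1[CH:9]=[C:2](C(F)(F)F)[C@H:6]1C(F)F>>O=[C:5]=[CH:9]/[C:2](C(F)(F)F)=[CH:6]/C(F)F`, what does each reacting atom carry on either side of it, and how high is its barrier? C5-C6 has to break, and no bond has to be made between atoms that start apart; C5-C9 rises to a double bond, C2-C6 rises to a double bond, and C9-C2 drops to a single bond. As drawn, from left to right, this step is an electrocyclic ring opening of a cyclobutenone to a vinylketene.

The reactant is a four-membered ring of carbon atoms, with C5, C9, C2 and C6 in that order around it. C5 is the carbonyl carbon: it bears the oxygen and is singly bonded within the ring to C9 and to C6. C9 carries one hydrogen and is doubly bonded to C2, the one double bond of the ring. C2 bears the trifluoromethyl group. C6 is the stereocentre of the molecule, with one hydrogen and the difluoromethyl group on it, and it is singly bonded to C2 and to C5. The two fluorinated groups therefore stand on neighbouring ring atoms, and as drawn their own bonds are the same on both sides of the reaction.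

The product is an open chain, and what is new in it is a ketene unit and an alkene. C5 now bears just two partners, the oxygen and C9, each through a double bond. C6 is no longer a stereocentre: it bears its hydrogen and the difluoromethyl group at the end of the double bond to C2. As drawn, the trifluoromethyl and difluoromethyl groups stand on the same side of that double bond.

Electronic energies in the gas phase, barriers from the reactant at its lowest located minimum; both levels on geometries from B3LYP-D3(BJ)/def2-SVP. This step's barrier reads 28.0 kcal/mol at M06-2X/def2-TZVP and 28.7 kcal/mol at ωB97M-V/def2-TZVP, a move by +0.7 kcal/mol. Its class, 578 steps computed alike, has a median of +0.8 kcal/mol for that change, with eight of ten from +0.4 kcal/mol to +1.2 kcal/mol: this step lies inside that span. The barrier at M06-2X/def2-TZVP with the class's median added came within 0.4 kcal/mol of the barrier at ωB97M-V/def2-TZVP in eight of ten or more of these steps: allow for as much on a next step of the class. For this step too the sum came within the allowance: 28.8 kcal/mol, 0.1 kcal/mol from its barrier at ωB97M-V/def2-TZVP.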